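Student: In `COC(=O)[c:2]1c(=O)o[cH:1][cH:8][cH:6]1.C[C:3](C)=[CH2:7]>>COC(=O)[C@@:2]12C(=O)O[C@@H:1]([CH:8]=[CH:6]1)[CH2:7][C:3]2(C)C`, how high is the barrier, and how far have the two new bonds come at the transition state?

Tutor: The forecaster thought of the ring on the left before anything else: it would have to give up a stabilisation of its own on the way to the transition state, and that should cost energy. Let us put names on what is drawn, and then follow that reasoning through. As drawn, from left to right, this step is a Diels-Alder reaction of a 2-pyrone with an alkene. Partner A is `COC(=O)[c:2]1[cH:6][cH:8][cH:1]oc1=O`, which bears C1, C2, C6 and C8, and partner B is `[CH2:7]=[C:3](C)C`, which bears C3 and C7.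

Read the drawing slowly. The ring of partner A holds six atoms: C1, C8, C6, C2, the lactone carbonyl carbon and the ring oxygen. C2 carries the ester group and is bonded to the lactone carbonyl carbon, while C1 carries one hydrogen and is bonded to the ring oxygen. In partner B, C3 carries two methyl groups and C7 is a bare methylene end. Two bonds form, C2-C3 and C1-C7, so C3 and C7 become a two-carbon bridge between C2 and C1. In the product, C6-C8 rises to a double bond, while C3-C7, C2-C6 and C8-C1 drop to single bonds.

Now the forecaster's reasoning about those two bonds. The forecaster reasoned that C2-C3 would form late and stay long because both of its carbons carry substituents. The forecaster reasoned that C1-C7 would be the shorter and more developed bond because a ring methine and a bare methylene could approach each other more closely. The forecaster concluded that the barrier from the complex would be raised by the ring's lost stabilisation, by the methyl groups at the C2-C3 contact and by a partner B that it did not think strongly activated. The forecaster judged that one bond would still be far from formed at the saddle point, and it concluded that the transition state would be early.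

Now let us leave the forecast and go through the calculation one question at a time. How many stages does the path have? The path has a single stage, and the transition state has a single imaginary frequency of 530i cm-1.

Take the distances next. The optimised structure has C2-C3 measuring 2.62 Å at the transition state; the forecast of 2.60 Å for C2-C3 was 0.02 Å too short, which counts as a hit. For the other new bond, the saddle point has C1-C7 measuring 1.98 Å, and the forecast of 2.12 Å for C1-C7 was 0.14 Å too long, which counts as a hit. For comparison, the path ends with C2-C3 measuring 1.61 Å at the product end of the path and C1-C7 measuring 1.53 Å.

Distances alone give no scale for how far a bond has come, so we need bond orders as well, and charges are IAO charges and bond orders are Wiberg bond orders in the IAO basis, at B3LYP-D3(BJ)/def2-SVP. The new bonds appear with a C2-C3 bond order of 0.21 at the transition state and a C1-C7 bond order of 0.51. The bonds of the old ring stand with a C6-C8 bond order of 1.53, a C2-C6 bond order of 1.32 and a C8-C1 bond order of 1.25. In partner B the saddle point has a C3-C7 bond order of 1.41. Measured along the whole path, C2-C3 has made 23% of its change in bond order, while C1-C7 has made 51% of its change in bond order. On average the two forming bonds stand at 37% of their change in bond order. The blind forecast that the transition state would be early holds: this is an early transition state.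

How is the motion across the saddle point shared out between the two contacts? C1-C7 makes up 86% of the stretching of the two forming bonds in the imaginary mode, and C2-C3 makes up 14% of the stretching of the two forming bonds in the imaginary mode.

Then there is the matter of charge: which partner gives, and which takes? Start with the frontier orbitals, where the calculation places the HOMO of partner B at -6.7 eV at B3LYP-D3(BJ)/def2-SVP and the LUMO of partner A at -2.5 eV at B3LYP-D3(BJ)/def2-SVP. The gap from the HOMO of partner A to the LUMO of partner B at B3LYP-D3(BJ)/def2-SVP, 7.4 eV, is larger than the gap from the HOMO of partner B to the LUMO of partner A at B3LYP-D3(BJ)/def2-SVP, 4.3 eV. At the saddle point, partner B has given up 0.18 e of charge at the transition state, and partner A has taken up 0.18 e of charge at the transition state. Atom by atom, partner B has C7 with a charge of -0.33 e at the reactant end of the path, then C7 with a charge of -0.29 e at the transition state. Its neighbour has C3 with a charge of 0.05 e at the reactant end of the path, then C3 with a charge of 0.10 e at the transition state.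

That leaves the question you opened with, the height of the climb. Energies need a convention of their own, and here energies are given in free energy (harmonic, 1 atm) at ωB97M-V/def2-TZVP//B3LYP-D3(BJ)/def2-SVP in the gas phase, unless something else is named, and a barrier is counted from the complex of the two partners. Over the whole step the calculation has a -14.6 kcal/mol reaction energy in free energy (harmonic, 1 atm) between the minima at the two ends of the path at ωB97M-V/def2-TZVP//B3LYP-D3(BJ)/def2-SVP in the gas phase. For the climb itself, the barrier in free energy (harmonic, 1 atm) above the complex of the two partners in the gas phase, always with the saddle point and the minima on both sides as optimised at B3LYP-D3(BJ)/def2-SVP, comes to 24.6 kcal/mol at B3LYP-D3(BJ)/def2-SVP, 28.3 kcal/mol at B3LYP/6-31G(d), 26.7 kcal/mol at B3LYP-D3(BJ)/def2-TZVP, 27.5 kcal/mol at ωB97X-D/6-311+G(d,p) and 27.4 kcal/mol at ωB97M-V/def2-TZVP. The blind forecast of 30.0 kcal/mol for the barrier in free energy (harmonic, 1 atm) above the complex of the two partners at ωB97M-V/def2-TZVP//B3LYP-D3(BJ)/def2-SVP in the gas phase was 2.6 kcal/mol too high.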